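`CC(C)/[CH:6]=[S+:1]/[O-:9].C[C:7](C1CC1)=[CH2:4]>>CC(C)[C@H:6]1[S:1][O:9][C@:7](C)(C2CC2)[CH2:4]1`

`CC(C)/[CH:6]=[S+:1]/[O-:9].COC[C:7](C)=[CH2:4]>>COC[C@:7]1(C)[O:9][S:1][C@@H:6](C(C)C)[CH2:4]1`

Each of the two reactions drawn here, read from left to right, is a 1,3-dipolar cycloaddition of a sulfine (a thiocarbonyl oxide) to an alkene.

The two reactions differ in a single group, the one on C7: in the cyclopropyl member it is a three-membered carbon ring joined through one ring carbon, and in the methoxymethyl member it is a methylene carbon bearing a methoxy oxygen. The rest of the drawing is common to both. The sulfine is the same molecule in each reaction: its carbon C6 carries an isopropyl group and a hydrogen and is double-bonded to S1, which has a formal positive charge, and S1 is singly bonded to O9, which has a formal negative charge. The alkene of each member has the terminal methylene carbon C4 double-bonded to the inner carbon C7, and C7 bears a methyl group beside the varied group. In both reactions two bonds form: C6-C4 and O9-C7. C6-S1 drops to a single bond, and C4-C7 drops to a single bond. The varied group stands directly on C7, an atom of the new bond O9-C7. Each product is a neutral five-membered ring of S1, O9, C7, C4 and C6, with the isopropyl group on C6 and the methyl group and the varied group on C7.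

One set of geometries, from B3LYP-D3(BJ)/def2-SVP, serves both levels; gaps of 1.0 kcal/mol or less are left uncalled; for either member a barrier is the height above the separated molecules; the numbers compared are electronic energies in the gas phase. For the cyclopropyl member the barrier at B3LYP-D3(BJ)/def2-SVP is 6.0 kcal/mol, for the methoxymethyl member it is 5.9 kcal/mol, a gap of 0.1 kcal/mol: too close to call. The cyclopropyl member's barrier stands at 14.0 kcal/mol and the methoxymethyl member's at 15.2 kcal/mol at B3LYP-D3(BJ)/def2-TZVP, a gap of 1.2 kcal/mol with the cyclopropyl member as the lower. The change from B3LYP-D3(BJ)/def2-SVP to B3LYP-D3(BJ)/def2-TZVP moves the cyclopropyl member's barrier by +8.0 kcal/mol and the methoxymethyl member's by +9.3 kcal/mol: the gap (the methoxymethyl member's barrier less the cyclopropyl member's) goes from -0.1 kcal/mol to +1.2 kcal/mol and so moves by 1.3 kcal/mol. Across 436 counted pairs of 356 reactions in this class, the same change of level moves a barrier by 9.1 kcal/mol in the median and a pair's gap by 0.9 kcal/mol, sizes without sign; eight of ten gaps move by 1.5 kcal/mol or less; the order that is called at B3LYP-D3(BJ)/def2-SVP, in 297 pairs, stands at B3LYP-D3(BJ)/def2-TZVP in 243, is turned round in none and is too close to call in 54; this pair is one of those counted. If a further pair of this class is in question, the estimate of the gap at B3LYP-D3(BJ)/def2-TZVP is the gap at B3LYP-D3(BJ)/def2-SVP, to within 1.5 kcal/mol in eight cases of ten; a single barrier is another matter: its median move, 9.1 kcal/mol, is at least twice the gap's, 0.9 kcal/mol; these numbers are on the change of level alone, not on how true either level is. The gap of this pair moves by 1.3 kcal/mol, which lies within the 1.5 kcal/mol that covers eight cases of ten; too close to call at B3LYP-D3(BJ)/def2-SVP, the pair's order is called at B3LYP-D3(BJ)/def2-TZVP: the cyclopropyl member has the lower barrier.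

How often such an estimate holds was counted on some computed cases of the class; for further cases it may hold less often.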